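Bonds to make and break in `FC(F)[C:1]#[N+:2][S-:5].CC(=O)O[C:6]1=[CH:3]CCC1>>CC(=O)O[C@:6]12CCC[C@H:3]1[C:1](C(F)F)=[N:2][S:5]2`: C1-C3 and S5-C6 form. The step drawn here, read from left to right, is a 1,3-dipolar cycloaddition of a nitrile sulfide to an alkene. Left side first, two separate molecules. The nitrile sulfide is a short open chain: a difluoromethyl group on C1, a triple bond C1-N2, then S5 at the end, with a formal plus charge on N2 and a formal minus charge on S5. The alkene is cyclopentenyl acetate, a five-membered carbon ring with one double bond in it. Note for later: that double bond is C3-C6. C6 carries the acetate group through its single-bonded oxygen, and C3 carries one hydrogen. The right side is one molecule, a bicycle of two five-membered rings sharing one bond. The three-atom unit C1, N2, S5 adds across C3-C6, and the new ring runs C1, N2, S5, C6, C3. Orientation matters here: S5 ends up on the acetate-bearing carbon C6, and C1, with its difluoromethyl group, ends up on the hydrogen-bearing carbon C3. No bond breaks. C3-C6 drops to a single bond, which is the bond shared by the two rings, and C1-N2 is drawn double on the product side. The formal charges on N2 and S5 are gone. C3 and C6 are both drawn as stereocentres in the product, each with a defined configuration. The class is one in which two molecules become one; each reaction energy is the difference between the separate, relaxed molecules of the two sides: what the product side has, less what the reactant side has; the geometries, the harmonic frequencies and the energies all come from one level, B3LYP-D3(BJ)/def2-SVP in the gas phase; 298.15 K, every species an ideal gas at 1 atm. For this step the calculation gives a reaction energy of -57.5 kcal/mol in electronic energy and of -38.1 kcal/mol in free energy: its correction is +19.4 kcal/mol. +16.9 kcal/mol is the entropy term by itself: two freely moving molecules have become one, which trades translation and rotation for vibration; zero-point energy and thermal enthalpy make up the other +2.5 kcal/mol of the correction. Leaving the class aside and counting all 22,021 computed steps in which two molecules become one, none larger than 28 non-hydrogen atoms, the middle one of the corrections is +18.1 kcal/mol; four in five stay between +16.1 kcal/mol and +19.7 kcal/mol; a step of an unknown class can go by this: add 18.1 kcal/mol to its electronic reaction energy, give or take 2.0 kcal/mol. That margin comes from the classes counted, most of them cycloadditions, and does not hold for every class: many steps that join two molecules add only about 15 kcal/mol. For the 792 steps counted in this class alone the correction has a median of +17.5 kcal/mol and spans +16.2 kcal/mol to +18.8 kcal/mol in four cases of five; this step's own correction lies over that range. To estimate the reaction energy in free energy of a further step of this class, add 17.5 kcal/mol to its electronic reaction energy and allow 1.3 kcal/mol, that range's farthest reach from its median; such a margin covers the correction alone and says nothing of how accurate either reaction energy is. On this step, by the count of molecules alone, -57.5 kcal/mol plus 18.1 kcal/mol gives -39.4 kcal/mol, 1.3 kcal/mol from the computed -38.1 kcal/mol: inside the count's margin of 2.0 kcal/mol. The class's rule yields -57.5 kcal/mol plus 17.5 kcal/mol, that is -40.0 kcal/mol, and leaves 1.9 kcal/mol to the computed -38.1 kcal/mol: outside the class's margin of 1.3 kcal/mol; the nearer estimate is the coarser one. This step's electronic reaction energy is better taken from ωB97M-V/def2-TZVP, which on the same geometries gives -65.8 kcal/mol.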